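Which bonds change, and between which atoms, in the step `CC[S:7]([CH2:1][CH3:6])=[N:9]S(=O)(=O)c1ccccc1Cl>>[CH2:6]=[CH2:1].CC[S:7][NH:9]S(=O)(=O)c1ccccc1Cl`, and what sits at the reacting atoms? H6-N9 has to form, while H6-C6 and C1-S7 have to break. As drawn, from left to right, this step is a syn elimination of a sulfilimine over five centres, the nitrogen taking the beta hydrogen, giving an alkene and a sulfenamide.

The reactant `CC[S:7]([CH2:1][CH3:6])=[N:9]S(=O)(=O)c1ccccc1Cl` is drawn as a neutral molecule, with sulfur S7 carrying two ethyl groups and a double bond to nitrogen N9. N9 also carries an arylsulfonyl group: the sulfur of that group bears two oxo oxygens and a benzene ring, and the ring has a chlorine on the carbon next to the one joined to the sulfonyl sulfur. One of the two ethyl groups supplies the reacting carbons. Its methylene carbon C1, the alpha carbon, is bonded to S7 and carries two hydrogens; its methyl carbon C6, the beta carbon, carries H6 and two other hydrogens. The five reacting atoms are linked as an open chain running H6, C6, C1, S7, N9, and the two ends of that chain are the pair that becomes bonded.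

C6-C1 rises to a double bond in ethene `[CH2:6]=[CH2:1]`, whose two carbons bear two hydrogens each. The sulfenamide `CC[S:7][NH:9]S(=O)(=O)c1ccccc1Cl` is the other product: S7 now bears the remaining ethyl group and a single bond to N9, and N9 now bears the former H6 and the arylsulfonyl group.

On geometries from B3LYP-D3(BJ)/def2-SVP throughout: electronic energies in the gas phase, with barriers from the reactant at its lowest located minimum. From M06-2X/def2-TZVP to ωB97M-V/def2-TZVP this step's barrier goes from 33.3 kcal/mol to 34.6 kcal/mol: by +1.3 kcal/mol. The class's own record, 95 steps computed alike: a median move of +1.2 kcal/mol, eight of ten from +0.8 kcal/mol to +1.6 kcal/mol: this step lies inside that span. On a next step computed alike the M06-2X/def2-TZVP barrier and the class's median together estimate the barrier that ωB97M-V/def2-TZVP would give, allowance 0.4 kcal/mol: it held in eight of ten or more of these steps. Before anything is added, this step's two barriers stand 1.3 kcal/mol apart; the sum with the median, 34.5 kcal/mol, is 0.1 kcal/mol off, within the allowance. This step belongs to the 95 steps counted.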